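The reaction as drawn is `[CH:7]#[N+:1][CH2-:5].COC(=O)c1ccc([C:4]#[CH:6])cc1>>COC(=O)c1ccc([C:4]2=[CH:6][CH2:5][N:1]=[CH:7]2)cc1`. Start with what sits on and next to the reacting atoms. On the left stands `[CH:7]#[N+:1][CH2-:5]`, a chain of three heavy atoms whose substituents are hydrogens alone: C7 carries one hydrogen, C5 carries two, and N1 between them carries none. N1 bears the formal positive charge and C5 the formal negative charge. The partner is `COC(=O)c1ccc([C:4]#[CH:6])cc1`, with its triple bond between C4 and C6. C6 is the terminal carbon and carries one hydrogen. C4 carries a benzene ring, and that ring holds a methyl ester group in the para position, counted from C4. The ester group is therefore bonded to the benzene ring and stands on neither C4 nor C6. Of the four carbons and one nitrogen that react, C4 is the one atom with a substituent other than hydrogen.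

The step drawn here, read from left to right, is a 1,3-dipolar cycloaddition of a nitrile ylide to an alkyne.

Two bonds form, and each joins one partner to the other. C7-C4 forms between the hydrogen-bearing carbon of the ylide's triple bond and the aryl-bearing carbon of the alkyne. C5-C6 forms between the methylene end of the ylide and the terminal carbon of the alkyne. Nothing is drawn as breaking. The drawing shows a change of bond type instead: C4-C6 is triple in the alkyne and double in the product, and the ylide's carbon-nitrogen triple bond appears as a double bond in the product. The link from N1 to C5 is drawn single on both sides, and both formal charges are gone on the right.

The product, `COC(=O)c1ccc([C:4]2=[CH:6][CH2:5][N:1]=[CH:7]2)cc1`, holds a five-membered ring with one nitrogen atom in it. Going round that ring, the atoms run N1, C5, C6, C4, C7 and back to N1. C5 is now a methylene group of the ring, bonded to N1 and C6. C6 and C7 each keep their one hydrogen. C4 keeps the benzene ring with its ester group, and it is bonded to both C6 and C7, so the aryl group stands on a carbon of the new carbon-carbon double bond, right next to the carbon-nitrogen double bond.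

Counted from the complex of the two partners, the energies are electronic, at B3LYP-D3(BJ)/def2-SVP in the gas phase; how far a bond has come is measured by the share made of its change in Wiberg bond order from end to end of the path.

The barrier comes to 9.8 kcal/mol, the reaction energy to -88.3 kcal/mol.

The saddle point has C7-C4 at 2.55 Å (bond order 0.17) and C5-C6 at 2.37 Å (bond order 0.24).

At the saddle point the two forming bonds have come 19% of their way on the mean; its class, 207 steps computed alike, has a median of 19%, with eight of ten from 16% to 20%: this step lies at that median.

Of these steps the half with a reaction energy of -86.8 kcal/mol or under has its saddle points at a median of 18%, the other half at 19%: within a point of each other: in this class the two halves do not part; this step is of the more downhill half.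

Three classes computed alike, in the order of their median reaction energies, each with that median and with the median of how far the bonds have come at its saddle points: this step's class, 207 steps: -86.8 kcal/mol, 19%; a 1,3-dipolar cycloaddition of a diazo compound to a nitrile, 61 steps: -9.4 kcal/mol, 33%; a loss of carbon dioxide from a 1,3,4-oxathiazol-2-one to a nitrile sulfide, 237 steps: +8.3 kcal/mol, 62%.

Eight of ten or more of the steps of this step's class keep within 3 points of its median; allow for as much on a next step of the class.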